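`N[CH:1]1C[C:7]1=O.O=[C:9]=[NH:8]`

C1 carries an amino group and sits in a three-membered ring beside C7, the ketone carbon of that ring, and a plain methylene completes the ring. In the partner, N8 carries a hydrogen and C9 carries an oxygen, with N8 and C9 doubly bonded in a cumulene. The reaction as drawn is `N[CH:1]1C[C:7]1=O.O=[C:9]=[NH:8]>>N[CH:1]1C[C:7](=O)[NH:8][C:9]1=O`. Reading the two sides against each other, C1-C9 forms, N8-C7 forms, C1-C7 breaks, and N8-C9 drops to a single bond. The three-membered ring is gone on the right, and a five-membered ring stands there with two carbonyl groups flanking N8.

The forecaster reasoned that N8 would be the nucleophilic end of the cumulene and would add to C7. That addition should push electron density into the ring and make C1-C7 give way. The forecaster thought the amino group on C1 would help that opening. C9 was then expected to close onto C1, with the rupture of C1-C7 coming before the formation of C1-C9. The forecaster pictured one saddle with two stages along the path. That saddle should sit roughly midway, with N8-C7 partly made and C1-C7 partly broken. The forecaster expected a moderate barrier, with charge separation pushing it up and the amino group holding it down.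

Now for the numbers. What follows is electronic energy at B3LYP-D3(BJ)/def2-SVP in the gas phase wherever nothing else is named, with each barrier counted from the complex of the two partners. The bond orders are of Wiberg's kind, in the IAO basis.

The atoms to watch are N8 and C7: at 2% of the stretch of the path in which the bonds change the electronic energy at B3LYP-D3(BJ)/def2-SVP in the gas phase is 19.8 kcal/mol above the complex of the two partners, with C1-C9 at 2.79 Å (bond order 0.00), N8-C7 at 2.12 Å (0.14), C1-C7 at 1.48 Å (0.94).

Where does the transition state lie? The transition state lies at 30% of the stretch of the path in which the bonds change. What do N8-C7 and C1-C7 look like there? At 30% of the stretch of the path in which the bonds change the electronic energy at B3LYP-D3(BJ)/def2-SVP in the gas phase is 38.6 kcal/mol above the complex of the two partners, with C1-C9 at 2.48 Å (bond order 0.12), N8-C7 at 1.68 Å (0.57), C1-C7 at 1.68 Å (0.65). In the calculation, N8-C7 is further along than C1-C7 at the transition state. The blind forecast that the transition state would be central does not hold: the three forming and breaking bonds have made 32% of their change in bond order at the transition state, on average: by that measure (under 40% early, over 60% late) it is early; where it lies on the way, in per cent of the stretch, is another measure.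

How high is that saddle? The calculation arrives at a barrier in electronic energy above the complex of the two partners at ωB97M-V/def2-TZVP//B3LYP-D3(BJ)/def2-SVP in the gas phase that comes to 39.7 kcal/mol. Next to it stands a barrier in electronic energy above the complex of the two partners at B3LYP-D3(BJ)/def2-SVP in the gas phase that comes to 38.6 kcal/mol. The blind forecast of 24.0 kcal/mol for the barrier in electronic energy above the complex of the two partners at B3LYP-D3(BJ)/def2-SVP in the gas phase came out 14.6 kcal/mol too low.

Do the bonds change together or one after the other? The blind forecast that the path would run in two stages does not hold: along the path the bonds change in one stage. Bond by bond, N8-C7 reaches half of its change at 29% of the stretch of the path in which the bonds change, and C1-C7 reaches half of its change at 36% of that stretch. For the new bond at C9, C1-C9 reaches half of its change at 49% of that stretch. On the sequence around C1, the blind forecast that C1-C7 would change before C1-C9 along the path has the numbers leaning in its favour: they put C1-C7 ahead, though not by enough on every measure for a firm call.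

Turn now to C1 and C9: at 75% of the stretch of the path in which the bonds change the electronic energy at B3LYP-D3(BJ)/def2-SVP in the gas phase is 15.2 kcal/mol below the complex of the two partners, with C1-C9 at 1.86 Å (bond order 0.77), N8-C7 at 1.45 Å (0.94), C1-C7 at 2.16 Å (0.05). The point at 75% of that stretch is not the path's end: its energy stands 46.6 kcal/mol above the minimum at the product end of the path. The step as a whole carries a reaction energy in electronic energy between the minima at the two ends of the path at B3LYP-D3(BJ)/def2-SVP in the gas phase that comes to -61.8 kcal/mol.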